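In the labelled reaction `O=c1o[cH:9][cH:2][cH:6][cH:1]1.O=[N+]([O-])/[CH:4]=[CH:8]/C1CC1>>O=C1O[C@@H:9]2[CH:2]=[CH:6][C@H:1]1[C@H:8](C1CC1)[C@H:4]2[N+](=O)[O-]`, C9 of the six-membered ring sits next to the ring oxygen, and C1 sits next to the carbonyl carbon of the same ring. On the other partner, C4 carries the nitro group and C8 carries the cyclopropyl group. C2 and C6 lie between C9 and C1, and each carries one hydrogen. The step drawn here, read from left to right, is a Diels-Alder reaction of a 2-pyrone with an alkene. Two bonds form: C1-C8 forms at the carbon with the cyclopropyl group, and C9-C4 forms at the carbon with the nitro group. Across the drawing, C6-C2 rises to a double bond, C1-C6 drops to a single bond, C2-C9 drops to a single bond, and C8-C4 drops to a single bond. The ring oxygen and the carbonyl carbon stay in the product as a bridge from C9 to C1.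

The saddle point and the minima on both sides were optimised at B3LYP-D3(BJ)/def2-SVP, and each further level is a single point on those structures. How high is the barrier to these two new bonds, and how far does that number differ from level to level? The setting, unless another is named: electronic energy, B3LYP-D3(BJ)/def2-SVP, the gas phase; a barrier is measured from the separated molecules.

Two levels that share one basis set come first. For the first of the pair, with B3LYP-D3(BJ)/def2-SVP as the reference, B3LYP/6-31G(d)//B3LYP-D3(BJ)/def2-SVP gives a barrier, counted from the separated molecules, that is 12.8 kcal/mol higher, in electronic energy in the gas phase. For the second, with B3LYP-D3(BJ)/def2-SVP as the reference, B3LYP-D3(BJ)/6-31G(d)//B3LYP-D3(BJ)/def2-SVP moves the barrier, counted from the separated molecules, by no more than 0.3 kcal/mol, which counts as about the same, in electronic energy in the gas phase. Three levels remain, each with a functional name of its own. Next in the series, with B3LYP-D3(BJ)/def2-SVP as the reference, M06-2X/6-311+G(d,p)//B3LYP-D3(BJ)/def2-SVP gives a barrier, counted from the separated molecules, that is 1.3 kcal/mol higher, in electronic energy in the gas phase. For the level after it, with B3LYP-D3(BJ)/def2-SVP as the reference, PBE0-D3(BJ)/def2-TZVP//B3LYP-D3(BJ)/def2-SVP gives a barrier, counted from the separated molecules, that is 1.4 kcal/mol higher, in electronic energy in the gas phase. At the close of the series, with B3LYP-D3(BJ)/def2-SVP as the reference, ωB97X-D/6-311+G(d,p)//B3LYP-D3(BJ)/def2-SVP gives a barrier, counted from the separated molecules, that is 5.2 kcal/mol higher, in electronic energy in the gas phase. Taken in the same order, with the reference level at the head, one set of structures, the saddle point and the minima on both sides as optimised at B3LYP-D3(BJ)/def2-SVP, gives a barrier in electronic energy above the separated molecules in the gas phase of 12.5 kcal/mol at B3LYP-D3(BJ)/def2-SVP, 25.3 kcal/mol at B3LYP/6-31G(d), 12.8 kcal/mol at B3LYP-D3(BJ)/6-31G(d), 13.8 kcal/mol at M06-2X/6-311+G(d,p), 13.9 kcal/mol at PBE0-D3(BJ)/def2-TZVP and 17.7 kcal/mol at ωB97X-D/6-311+G(d,p).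

What energy separates the two sides of the step, in that same order of levels? The series opens with a reaction energy of -24.0 kcal/mol between the separate, relaxed molecules of the two sides, in electronic energy at B3LYP-D3(BJ)/def2-SVP in the gas phase. Next stands a reaction energy of -12.1 kcal/mol between the separate, relaxed molecules of the two sides, in electronic energy at B3LYP/6-31G(d)//B3LYP-D3(BJ)/def2-SVP in the gas phase. The level after it yields a reaction energy of -23.1 kcal/mol between the separate, relaxed molecules of the two sides, in electronic energy at B3LYP-D3(BJ)/6-31G(d)//B3LYP-D3(BJ)/def2-SVP in the gas phase. Then comes a reaction energy of -28.6 kcal/mol between the separate, relaxed molecules of the two sides, in electronic energy at M06-2X/6-311+G(d,p)//B3LYP-D3(BJ)/def2-SVP in the gas phase. The fifth entry is a reaction energy of -27.3 kcal/mol between the separate, relaxed molecules of the two sides, in electronic energy at PBE0-D3(BJ)/def2-TZVP//B3LYP-D3(BJ)/def2-SVP in the gas phase. The series ends with a reaction energy of -28.0 kcal/mol between the separate, relaxed molecules of the two sides, in electronic energy at ωB97X-D/6-311+G(d,p)//B3LYP-D3(BJ)/def2-SVP in the gas phase.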